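Let me look at what is drawn. The step is `CC[C:6]#[CH:8].C[B:9](C)[Cl:5]>>CC/[C:6](=[CH:8]/[B:9](C)C)[Cl:5]`. On the left, C6 carries an ethyl group, and C8 is the alkyne end with its one hydrogen. B9 carries two methyl groups and Cl5. On the right, C6 holds the ethyl group and Cl5, while C8 holds its hydrogen and B9, and B9 keeps both methyl groups. C6 and C8 are joined by a triple bond on the left and a double bond on the right. So I write down the changes: C8-B9 forms, C6-Cl5 forms, B9-Cl5 breaks.

The step drawn here, read from left to right, is a haloboration of an alkyne, boron and the halogen adding to one side over four centres.

I have one step and one saddle point. That saddle point and the minima on both sides were optimised at B3LYP-D3(BJ)/def2-SVP. Every other level here is a single point on those structures. So I have three questions. How high is the barrier at the geometry's own level? What does the reaction energy come to at each level? How far does the barrier differ from level to level?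

I start at the geometry's own level. Unless the sentence names something else, read every energy as electronic energy at B3LYP-D3(BJ)/def2-SVP in the gas phase and every barrier as measured from the separated molecules. For the saddle point, the calculation finds an 11.7 kcal/mol barrier at B3LYP-D3(BJ)/def2-SVP in the gas phase, in electronic energy, above the separated molecules. For the whole step I note a reaction energy of -16.4 kcal/mol at B3LYP-D3(BJ)/def2-SVP in the gas phase, in electronic energy, between the separate, relaxed molecules of the two sides.

I keep the structures and take the next level. The saddle point now carries a 14.6 kcal/mol barrier at B3LYP-D3(BJ)/def2-TZVP//B3LYP-D3(BJ)/def2-SVP in the gas phase, in electronic energy, above the separated molecules. The step as a whole comes out with a reaction energy of -13.0 kcal/mol at B3LYP-D3(BJ)/def2-TZVP//B3LYP-D3(BJ)/def2-SVP in the gas phase, in electronic energy, between the separate, relaxed molecules of the two sides. I write the shift down next. With B3LYP-D3(BJ)/def2-SVP as the reference, B3LYP-D3(BJ)/def2-TZVP//B3LYP-D3(BJ)/def2-SVP gives a barrier, counted from the separated molecules, that is 2.9 kcal/mol higher, in electronic energy in the gas phase.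

One level remains, again on the same structures. Here the saddle point carries a 17.2 kcal/mol barrier at M06-2X/def2-TZVP//B3LYP-D3(BJ)/def2-SVP in the gas phase, in electronic energy, above the separated molecules. For the whole step I note a reaction energy of -11.4 kcal/mol at M06-2X/def2-TZVP//B3LYP-D3(BJ)/def2-SVP in the gas phase, in electronic energy, between the separate, relaxed molecules of the two sides. I close with the shift for this level. With B3LYP-D3(BJ)/def2-SVP as the reference, M06-2X/def2-TZVP//B3LYP-D3(BJ)/def2-SVP gives a barrier, counted from the separated molecules, that is 5.5 kcal/mol higher, in electronic energy in the gas phase.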